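Take the step on the board: `COC(=O)c1ccc([C:3](=O)[O:9]/[CH:2]=[CH:1]\[C:8](C)=[O:6])cc1>>COC(=O)c1ccc([C:3](=O)[O:6]/[C:8](C)=[CH:1]\[CH:2]=[O:9])cc1`. The forecaster pictured the acyl carbon C3 sitting between the two oxygens at the saddle point, with one bond to it partly broken and the other partly made. The step drawn here, read from left to right, is a 1,5-shift of an acyl group between the two oxygens of an enol ester of a 1,3-dicarbonyl compound.

What can you read off the drawing? C3 is the carbonyl carbon of the aroyl group, and the ring carries a methyl ester para to it. In the reactant C3 is bonded to O9, and O9 sits on C2 at the end of the chain C2, C1, C8. C8 carries a methyl group and a double bond to O6. In the product C3 is bonded to O6, and O9 has become the aldehyde oxygen on C2. So O6-C3 forms and O9-C3 breaks. In the same step C8-C1 and C2-O9 each rise to a double bond, while O6-C8 and C1-C2 each drop to a single bond.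

What would somebody make of that with no computer at hand? The forecaster reasoned that the two sides were near mirror images of each other. It judged their energies nearly balanced, with a slight edge for the ketone side. The transition state should therefore sit near the middle of the path. The forecaster argued that the acyl carbon had to give up its conjugation with the leaving oxygen while only partly bonded to the new one. It concluded that such a shift would be demanding. It expected the para ester group to favour a carboxylate-like aroyl unit and to allow slightly longer carbon-oxygen distances. In the forecaster's view the forming bond to O6 would be a little longer than the breaking bond to O9.

Now to the calculation. What follows is free energy (low modes after Grimme, 1 atm) at PBE0-D3(BJ)/def2-TZVP on geometries from B3LYP-D3(BJ)/def2-SVP in the gas phase wherever nothing else is named, with each barrier counted from the reactant at its lowest located minimum. Compare the two sides, where the calculation has a reaction energy in free energy (low modes after Grimme, 1 atm) between the separate, relaxed molecules of the two sides at PBE0-D3(BJ)/def2-TZVP//B3LYP-D3(BJ)/def2-SVP in the gas phase that comes to 5.2 kcal/mol.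

And how high is the climb? The calculation arrives at a barrier in free energy (low modes after Grimme, 1 atm) above the reactant at its lowest located minimum at PBE0-D3(BJ)/def2-TZVP//B3LYP-D3(BJ)/def2-SVP in the gas phase that comes to 18.6 kcal/mol. The blind forecast of 31.0 kcal/mol for the barrier in free energy (low modes after Grimme, 1 atm) above the reactant at its lowest located minimum at PBE0-D3(BJ)/def2-TZVP//B3LYP-D3(BJ)/def2-SVP in the gas phase came out 12.4 kcal/mol too high.

What do the two partial bonds look like? Start from the reactant side, with O9-C3 measuring 1.39 Å at the reactant end of the path, and go on to O9-C3 measuring 1.75 Å at the transition state. The forecast of 1.97 Å for O9-C3 came out 0.22 Å too long. From the product side comes O6-C3 measuring 1.38 Å at the product end of the path, and beside it stands O6-C3 measuring 1.75 Å at the transition state. The forecast of 2.05 Å for O6-C3 came out 0.30 Å too long. O6-C3 at the transition state, 1.75 Å, and O9-C3, 1.75 Å, are about the same.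

Next, the bonding itself: the bond orders are of Wiberg's kind, in the IAO basis and the charges are IAO charges, at B3LYP-D3(BJ)/def2-SVP. Around C3 you meet a bond order of 0.47 for O6-C3 at the transition state and a bond order of 0.47 for O9-C3. Along the chain the calculation has a bond order of 1.33 for C8-C1 and a bond order of 1.43 for C2-O9. Beside them stand a bond order of 1.41 for O6-C8 and a bond order of 1.40 for C1-C2.

So how far has the system come at the saddle point? O6-C3 has made 47% of its change in bond order, and O9-C3 has made 52% of its change in bond order. The two forming and breaking bonds have made 49% of their change in bond order on average, with a synchronicity of 0.96 at the transition state. Along the path the bonds change in one stage, and along the path O9-C3 and O6-C3 change together. The blind forecast that the transition state would be central holds: the saddle point is central.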